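We start at the board with what sits on the reacting atoms in `CC[N+:2](=[CH2:3])[O-:1].COC(=O)C[C:4]#[CH:6]>>CC[N:2]1[CH2:3][CH:6]=[C:4](CC(=O)OC)[O:1]1`. On the left, N2 carries an ethyl group and the formal positive charge, O1 carries the formal negative charge, and C3 is a methylene end double-bonded to N2. In the other molecule, C6 is the terminal alkyne carbon with its one hydrogen, and C4 carries a methylene that joins it to the methyl ester group. The step drawn here, read from left to right, is a 1,3-dipolar cycloaddition of a nitrone to an alkyne. Partner A is `[CH2:3]=[N+:2]([O-:1])CC`, which bears O1, N2 and C3, and partner B is `[CH:6]#[C:4]CC(=O)OC`, which bears C4 and C6.

Two bonds have to form: C3-C6 and O1-C4. As drawn, C3-N2 drops to a single bond, and C6-C4 goes from a triple to a double bond. The product `CCN1CC=C(CC(=O)OC)O1` is a five-membered ring with nitrogen and oxygen bonded to each other.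

What would we say from the drawing alone? The forecaster reasoned that the methylene would insulate the ester group from the triple bond. It argued that partner B would then get almost no electronic activation from the ester. The forecaster judged partner A a fairly reactive partner with an unhindered carbon end. The forecaster assumed that a triple bond would need more distortion than an alkene to bend. The forecaster expected these points to decide the height of the barrier. For the geometry, the forecaster mistook C3 for the more nucleophilic end of the dipole, which in a nitrone is the oxygen. It reasoned that C6 would be the more electrophilic site. Following its mistake about the nitrone, the forecaster thought oxygen the poorer nucleophile of the two ends, when it is the better one. It concluded that C3-C6 would be the shorter contact and further along than O1-C4.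

Now the saddle point, where the reacting atoms form a ring of five. The optimised structure has C3-C6 at 2.16 Å and O1-C4 at 2.16 Å at the transition state. For the carbon-carbon contact, the forecast of 2.20 Å for C3-C6 is 0.04 Å longer than the calculated value and counts as a hit. The forecast of 2.40 Å for O1-C4 is 0.24 Å longer than the calculated value. The saddle point carries a single imaginary frequency of 433i cm-1, and the path runs in one stage.

How far has each bond come? Bond orders are Wiberg bond orders in the IAO basis and charges are IAO charges, at B3LYP-D3(BJ)/def2-SVP. The calculation finds a C3-C6 bond order of 0.36 at the transition state and an O1-C4 bond order of 0.29. C3-C6 has made 36% of its change in bond order, and O1-C4 has made 27% of its change in bond order. On average the two forming bonds stand at 32% of their change in bond order, and the saddle point is early. The blind forecast that C3-C6 would be further along than O1-C4 at the transition state has the numbers leaning in its favour: they put C3-C6 ahead in bond order, though not by enough on every measure for a firm call.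

Which partner gives electrons? Partner A has given up 0.03 e of charge at the transition state, and partner B has taken up 0.03 e of charge at the transition state.

How high is the climb? Here the level is PBE0-D3(BJ)/def2-TZVP//B3LYP-D3(BJ)/def2-SVP in the gas phase, energies are told in enthalpy and a barrier is measured from the separated molecules, save where something else is named. The calculation arrives at a barrier of 7.5 kcal/mol above the separated molecules, in enthalpy at PBE0-D3(BJ)/def2-TZVP//B3LYP-D3(BJ)/def2-SVP in the gas phase. The blind forecast of 14.0 kcal/mol for the barrier in enthalpy above the separated molecules at PBE0-D3(BJ)/def2-TZVP//B3LYP-D3(BJ)/def2-SVP in the gas phase lies 6.5 kcal/mol over the calculated value. What does it cost to bend each partner into shape, and what comes back between them? The 13.2 kcal/mol of electronic energy to distort partner A, the 10.1 kcal/mol of electronic energy to distort partner B and the electronic interaction energy of -20.3 kcal/mol between them add up to the barrier of 3.0 kcal/mol in electronic energy above the separated molecules at B3LYP-D3(BJ)/def2-SVP in the gas phase.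

Where does the step end? The ring closes with a reaction energy that comes to -52.2 kcal/mol between the separate, relaxed molecules of the two sides, in enthalpy at PBE0-D3(BJ)/def2-TZVP//B3LYP-D3(BJ)/def2-SVP in the gas phase.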